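The bonds to be made and broken are read from the labelled reaction `Fc1c(F)c(F)c([C@@H:9]2[CH:8]=[CH:4][S:5]2)c(F)c1F>>Fc1c(F)c(F)c(/[CH:9]=[CH:8]/[CH:4]=[S:5])c(F)c1F`. As drawn, from left to right, this step is a four-electron ring opening of a 2H-thiete. S5-C9 breaks, and it is the one bond of the drawing that disappears outright. No pair of atoms that stands unbonded on the left is bonded on the right: what is new in the product is double bonds between atoms already joined. S5-C4 rises to a double bond, C8-C9 rises to a double bond, and C4-C8 drops to a single bond. The molecule on the left is a ring of four atoms, S5, C4, C8 and C9, in which the sulfur atom bridges two carbons and the one carbon-carbon double bond joins C4 and C8. The molecule on the right is an open chain, a thioaldehyde, in which S5 is the terminal atom, bearing nothing but its double bond to C4. The pentafluorophenyl group is the one substituent on the ring, and it sits on C9 beside a hydrogen. C4 and C8 each carry one hydrogen. C9 is a stereocentre on the left, with its configuration drawn; on the right it is an alkene carbon, and the molecule has no stereocentre. The C8-C9 double bond is drawn trans, with the pentafluorophenyl group on C9 opposite the C4 end of the chain on C8. In this class one molecule becomes another; the level is B3LYP-D3(BJ)/def2-SVP in the gas phase, for geometries and harmonic frequencies too; both reaction energies are differences between the reactant and the product, each at its lowest located minimum, product side less reactant side; free energies are for ideal gases at 298.15 K, each species at 1 atm; the entropy term of a correction is minus that temperature times the change of entropy, so a loss of entropy gives it a plus sign. A correction of -0.7 kcal/mol leads from this step's reaction energy of -14.3 kcal/mol in electronic energy to -15.0 kcal/mol in free energy. By itself the entropy term is -1.1 kcal/mol: no molecule is gained or lost, so almost none of the free motion becomes vibration, or vibration free motion; the rest of the correction, +0.4 kcal/mol, is zero-point energy and thermal enthalpy. Over all 17,607 computed steps in which one molecule becomes another, whatever their class, none larger than 26 non-hydrogen atoms, the corrections centre on a median of +0.1 kcal/mol, with four in five between -1.6 kcal/mol and +3.1 kcal/mol; without a class to go by, the rule by the count of molecules gives the estimate: the electronic reaction energy itself, with a margin of 3.0 kcal/mol. -1.0 kcal/mol is the median correction of 106 counted steps of this one class; four in five of them lie from -1.6 kcal/mol to -0.2 kcal/mol; this step's own correction lies inside that range. The reaction energy in free energy of a further step of this class is estimated as its electronic reaction energy less 1.0 kcal/mol, the margin being 0.8 kcal/mol, and at least four in five of the counted corrections lie that near the median; the two margins come from how far the corrections scatter; the error of the level itself is in neither; this class's margin exceeds half of its median correction (0.8 kcal/mol against 1.0 kcal/mol): four in five counted steps are corrected the same way, by anything from -1.6 kcal/mol to -0.2 kcal/mol, so the class's rule gives the sign rather than the amount. This step by the count of molecules: -14.3 kcal/mol unchanged, against -15.0 kcal/mol from the calculation, a gap of 0.7 kcal/mol, inside the count's margin of 3.0 kcal/mol. By the class's median, -14.3 kcal/mol less 1.0 kcal/mol, the estimate for this step is -15.3 kcal/mol: a gap of 0.3 kcal/mol to the computed -15.0 kcal/mol, inside the class's margin of 0.8 kcal/mol; the nearer estimate is the class's. This step's electronic reaction energy is better taken from ωB97M-V/def2-TZVP, which on the same geometries gives -6.5 kcal/mol.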